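A: Start with the bonds in `N[C:2](=[O:5])[O:3][CH2:8]C[CH3:1]`. Three are broken: C8-O3 breaks, C8-H8 breaks, C1-H1 breaks. Three are made: C1-C8 forms, C8-H1 forms, O5-H8 forms.

B: Then C8 gives up one hydrogen and takes another in the same step?

A: Yes. H8 goes from C8 to the carbonyl oxygen O5, and H1 comes over from the methyl carbon C1. C1 and C8 are joined through one methylene carbon, so the new bond C1-C8 closes a ring of three carbons, `C1CC1`.

B: And the other fragment?

A: With C8-O3 broken and the former H8 on O5, the carbamate part leaves as `N[C:2](=[O:3])[OH:5]`. In the drawn structures the two oxygens swap roles. O3, the former ester oxygen, is drawn as the carbonyl oxygen of the product, and O5 carries the hydroxyl hydrogen.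

B: Six bonds in one step, two of them hydrogen shifts. How high is the saddle point, and from where do you count?

A: The convention comes before any energy: barriers are counted from the minimum at the reactant end of the path; unless something else is named they are given in electronic energy, in the gas phase, at B3LYP-D3(BJ)/def2-SVP. For this step the calculation gives a barrier of 83.7 kcal/mol in electronic energy above the minimum at the reactant end of the path at B3LYP-D3(BJ)/def2-SVP in the gas phase.

B: What lies at the product end?

A: Between reactant and the two products the calculation gives a reaction energy of 20.5 kcal/mol in electronic energy between the minima at the two ends of the path at B3LYP-D3(BJ)/def2-SVP in the gas phase.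

B: The saddle point and the minima on both sides were optimised once, then. What do single points on those structures give when the dispersion term is left out of the same functional?

A: That calculation gives a barrier of 83.2 kcal/mol in electronic energy above the minimum at the reactant end of the path at B3LYP/def2-SVP//B3LYP-D3(BJ)/def2-SVP in the gas phase. As for the shift, going from B3LYP-D3(BJ)/def2-SVP to B3LYP/def2-SVP//B3LYP-D3(BJ)/def2-SVP, in electronic energy in the gas phase, moves the barrier, counted from the minimum at the reactant end of the path, by 0.5 kcal/mol, which counts as about the same. For the two ends it gives a reaction energy of 19.7 kcal/mol in electronic energy between the minima at the two ends of the path at B3LYP/def2-SVP//B3LYP-D3(BJ)/def2-SVP in the gas phase.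

B: Now change both the functional and the basis set. Which way does the barrier move?

A: Here the calculation gives a barrier of 81.1 kcal/mol in electronic energy above the minimum at the reactant end of the path at M06-2X/def2-TZVP//B3LYP-D3(BJ)/def2-SVP in the gas phase. Against the geometry's own level, going from B3LYP-D3(BJ)/def2-SVP to M06-2X/def2-TZVP//B3LYP-D3(BJ)/def2-SVP, in electronic energy in the gas phase, lowers the barrier, counted from the minimum at the reactant end of the path, by 2.6 kcal/mol.

B: And the reaction energy there?

A: For the two ends the calculation gives a reaction energy of 15.9 kcal/mol in electronic energy between the minima at the two ends of the path at M06-2X/def2-TZVP//B3LYP-D3(BJ)/def2-SVP in the gas phase.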